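How does this open chain with two fluorines close up into two rings, and how do its bonds change on the way?

Let us start with what the drawing shows: `F/[CH:1]=[CH:8]/[CH:4]=[CH:3]/COC/[CH:5]=[CH:7]/F>>F[C@H:1]1[CH:8]=[CH:4][C@H:3]2COC[C@H:5]2[C@@H:7]1F`. One fluorine sits on C1 and the other on C7. C3 carries a methylene, C5 carries another methylene, and an oxygen links these two. So C3 and C5 are tied to each other through a tether of three atoms. In the chain, C1 is double-bonded to C8, C4 is double-bonded to C3, and C5 is double-bonded to C7, while C8 and C4 share a single bond. Reading across the arrow, C1-C7 forms and C3-C5 forms. C8-C4 rises to a double bond, while C1-C8, C4-C3 and C7-C5 each drop to a single bond. The drawn product holds a six-membered carbocycle fused to a five-membered ring that contains the oxygen.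

The step drawn here, read from left to right, is an intramolecular Diels-Alder reaction.

What would one expect from these structures alone? The forecaster reasoned that the tether would hold C3 and C5 close. It expected the terminal pair C1 and C7 to lie farther apart, and it thought the fluorines on these carbons would repel each other. On that reasoning, C3-C5 should change before C1-C7. The path should still run in a single stage, with no intermediate. The forecaster judged that the reaction would lack strong electronic activation, so it expected the barrier of an ordinary thermal cycloaddition. It also expected a central transition state.

Now let us walk along the path. Here the level is B3LYP-D3(BJ)/def2-SVP in the gas phase, energies are told in electronic energy and a barrier is measured from the minimum at the reactant end of the path, save where something else is named. Bond orders are Wiberg bond orders in the IAO basis and charges are IAO charges. The two bonds to watch are C1-C7 and C3-C5. 27% of the way along the stretch of the path in which the bonds change, the electronic energy at B3LYP-D3(BJ)/def2-SVP in the gas phase lies 18.0 kcal/mol above the minimum at the reactant end of the path; C1-C7 measures 2.40 Å (bond order 0.15), C3-C5 measures 2.41 Å (0.15).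

Where does the transition state lie? The transition state lies at 44% of the stretch of the path in which the bonds change. On its position, the blind forecast that the transition state would be central does not hold: early or late is judged here by the bond orders: on average the two forming bonds have come 34% of their way at the transition state (early under 40%, late over 60%), which makes it early; the place on the way, in per cent of the stretch, is a second measure.

How high is it? The calculation gives a barrier that comes to 26.0 kcal/mol in electronic energy above the minimum at the reactant end of the path at ωB97M-V/def2-TZVP//B3LYP-D3(BJ)/def2-SVP in the gas phase. Beside it stands a barrier that comes to 21.3 kcal/mol in electronic energy above the minimum at the reactant end of the path at B3LYP-D3(BJ)/def2-SVP in the gas phase. The blind forecast of 27.0 kcal/mol for the barrier in electronic energy above the minimum at the reactant end of the path at B3LYP-D3(BJ)/def2-SVP in the gas phase came out 5.7 kcal/mol too high.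

Do C1-C7 and C3-C5 change together or one after the other? At the transition state, C1-C7 and C3-C5 are about equally far along. C1-C7 has made half of its change by 53% of the stretch of the path in which the bonds change, and C3-C5 has made half of its change by 53% of that stretch. Turning to the sequence, the blind forecast that C3-C5 would change before C1-C7 along the path stays open: the calculation does not settle it. As for the form of the path, the forecast that the path would run in one stage holds: the path has a single stage.

Then look once more at C1-C7 and C3-C5. 98% of the way along the stretch of the path in which the bonds change, the electronic energy at B3LYP-D3(BJ)/def2-SVP in the gas phase lies 23.4 kcal/mol below the minimum at the reactant end of the path; C1-C7 measures 1.64 Å (bond order 0.92), C3-C5 measures 1.70 Å (0.92). The point at 98% of that stretch is not the path's end: its energy stands 16.7 kcal/mol above the minimum at the product end of the path. Overall, the reaction has a reaction energy of -40.1 kcal/mol in electronic energy between the minima at the two ends of the path at B3LYP-D3(BJ)/def2-SVP in the gas phase.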